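Start with what sits on the reacting atoms in `CS[C:1]1=[CH:10][C@:11]2(C)[CH:3]=[CH:8][C@H:7]1[C:5](=O)[O:9]2>>CS[c:1]1[cH:7][cH:8][cH:3][c:11](C)[cH:10]1.O=[C:5]=[O:9]`. The reactant `CS[C:1]1=[CH:10][C@:11]2(C)[CH:3]=[CH:8][C@H:7]1[C:5](=O)[O:9]2` is a bicyclic lactone with two bridgehead carbons, C7 and C11, joined by three bridges of two atoms each. C7 carries one hydrogen. C11 carries a methyl group and no hydrogen. The lactone bridge runs from C7 through the carbonyl carbon C5 and the ring oxygen O9 to C11, and C5 also holds the carbonyl oxygen. A second bridge is the double bond C1-C10: C1 stands next to C7 and bears the methylthio group, while C10 carries one hydrogen and stands next to C11. The third bridge is the double bond between C8 and C3, each with one hydrogen; C8 is attached to C7 and C3 to C11. The methyl and methylthio groups therefore stand on the two carbons flanking C10.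

As drawn, from left to right, this step is a retro-Diels-Alder loss of carbon dioxide from the bicyclic adduct of a 2-pyrone and an alkyne.

Two bonds break in this step: C7-C5 and C11-O9. The first of these is a carbon-carbon bond at the bridgehead that holds a hydrogen. The second is a carbon-oxygen bond at the bridgehead that holds the methyl group. As drawn, no new sigma bond appears between atoms that were apart in the reactant. The lactone bridge leaves as carbon dioxide, `O=[C:5]=[O:9]`, made of C5, O9 and the carbonyl oxygen, and O9-C5 rises to a double bond. The six carbons C1, C10, C11, C3, C8 and C7 stay in one ring, and that ring is the benzene ring of the product `CS[c:1]1[cH:7][cH:8][cH:3][c:11](C)[cH:10]1`. Around this ring, C7-C1, C7-C8, C3-C11 and C11-C10 gain double-bond character, and C1-C10 and C8-C3, drawn double in the reactant, become ring bonds of the benzene. The substituents stay where they were: the methylthio group on C1, the methyl group on C11, and one hydrogen each on C10, C3, C8 and C7.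

A bond's progress is the share made of its change in Wiberg bond order from end to end of the path; the energies, electronic, in the gas phase, at B3LYP-D3(BJ)/def2-SVP, count from the minimum at the reactant end of the path. The barrier comes to 9.6 kcal/mol, the reaction energy to -51.5 kcal/mol. At the saddle point C7-C5 measures 1.67 Å (bond order 0.74) and C11-O9 measures 1.94 Å (bond order 0.43). On the mean the two breaking bonds have come 34% of their way at the saddle point; the 372 steps of its class computed alike show a median of 39%, eight of ten between 36% and 41%: this step lies under the lower end of that span. These steps split at their median reaction energy, -53.4 kcal/mol: the more downhill half has its saddle points at a median of 39%, the other half at 39%: within a point of each other: in this class the two halves do not part; this step is of the less downhill half. Beside two other classes computed alike, from the most downhill on, each with its median reaction energy and the median of how far the bonds have come at its saddle points: this step's own class, 372 steps: -53.4 kcal/mol, 39%; 205 steps of the kind a concerted [3,3] rearrangement of an O-allylic thiono compound to the S-allylic thiolo compound: -11.7 kcal/mol, 42%; 78 steps of the kind a selenoxide syn elimination: -6.5 kcal/mol, 46%. In 0 of every 100 steps of this step's class the bond that stands in C7-C5's place is further along at the saddle point than the one in C11-O9's, in 83 the other way round; in 17 the two are level or no call can be made; in this step C11-O9 is the further along. Eight of ten or more of the steps of this step's class keep within 3 points of its median; allow for as much on a next step of the class.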